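`N#C[C@H:9]1C[C@@H:8]2[N:7]1[CH2:1]2`

With C9-C8 to be made and C8-C1 and C9-N7 to be broken, how far does the barrier of the step `N#C[C@H:9]1C[C@@H:8]2[N:7]1[CH2:1]2>>N#C[C@H:9]1C[C@H:8]1[N:7]=[CH2:1]` depend on the way it is computed, and what is to be allowed for on a next step of its kind? A carbon-carbon bond forms, a carbon-carbon bond breaks, a carbon-nitrogen bond breaks and a carbon-nitrogen single bond becomes a double bond: this step and the other members of its class, steps that start from one molecule, taken from two public data sets and computed anew, share this pattern of bonds. The class takes in which changing bonds share an atom and leaves out all else in a structure; in size the members go up to 10 non-hydrogen atoms. The reactant is a bicyclic amine with two rings that share the atoms N7 and C8: a four-membered ring of N7, C9, an unlabelled methylene carbon and C8, and a three-membered ring of N7, C8 and C1. N7 is a tertiary nitrogen bonded to C9, C8 and C1. C9 carries the cyano group and one hydrogen, C8 carries one hydrogen, and C1 is a methylene carbon. C9-N7 breaks, which opens the four-membered ring, and C8-C1 breaks, which opens the three-membered ring. C9-C8 forms, and C1-N7 rises to a double bond. At the saddle point the reacting atoms form a ring of four atoms. The product is a cyclopropane of C9, C8 and the unlabelled methylene carbon: C9 bears the cyano group, C8 bears N7 as the nitrogen of an imine, and C1 is the methylene end of that imine. Barriers from the minimum at the reactant end of the path, in electronic energy, in the gas phase, on geometries optimised at B3LYP-D3(BJ)/def2-SVP. +1.4 kcal/mol: by so much this step's barrier moves from B3LYP-D3(BJ)/def2-SVP, 70.3 kcal/mol, to ωB97M-V/def2-TZVP, 71.7 kcal/mol. The class's own record, 162 steps computed alike: a median move of +2.0 kcal/mol, eight of ten from -2.4 kcal/mol to +4.5 kcal/mol: this step lies inside that span. The class moves by +2.0 kcal/mol in the median, by less than its allowance; on a single step the median may help or not; the barrier at ωB97M-V/def2-TZVP of a next step computed alike is estimated by its barrier at B3LYP-D3(BJ)/def2-SVP with the class's median added, give or take 4.4 kcal/mol: of the steps counted, eight of ten or more bear that out. Two distances for this step: 1.4 kcal/mol between its barriers at B3LYP-D3(BJ)/def2-SVP and at ωB97M-V/def2-TZVP as they stand, 0.6 kcal/mol once the median is added (72.3 kcal/mol): the latter is within the allowance. This step is one of the 162 steps counted.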